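Let us begin with the drawn structures on the board. `O=C(/[CH:6]=[CH:1]/c1cc(c(OC)c(OC)c1)OC)NC(c1ccccc1)=O.[cH:4]1[cH:7][cH:9]o[cH:2]1>>COc1c(OC)c(cc(c1)[C@@H:1]1[C@@H:2]2O[C@@H:9]([CH:7]=[CH:4]2)[C@H:6]1C(=O)NC(=O)c1ccccc1)OC`. On the left stands the substrate, with its alkene C1-C6. C1 carries a benzene ring with three methoxy groups, and C6 carries a carbonyl group whose nitrogen bears a benzoyl group. Beside it stands the furan, with its oxygen between C2 and C9 and with C4 and C7 completing the ring. On the right we see C1-C2 and C6-C9 as new bonds, and the oxygen bridges C2 and C9. In the product C1-C6 has dropped to a single bond. C4-C7 becomes double, and C2-C4 and C7-C9 drop to single bonds. This is a Diels-Alder reaction.

What can be reasoned from these drawings with no numbers at hand? The forecaster had the structures, the changing bonds, the method and the questions, but no number. The forecaster expected a slow step with no catalyst to help. It reasoned that the furan would have to give up the stabilisation of its ring. The substrate should lose the conjugation joining its alkene to the benzene ring and to the carbonyl group. The forecaster thought that the methoxy-bearing ring would donate electron density into the alkene and weaken its electrophilicity. The forecaster judged that the benzoyl group would make the carbonyl a somewhat better acceptor, but it expected only modest relief from this.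

For the bonds, the forecaster reasoned that the carbonyl group would polarise the alkene and make C1 the electrophilic end. Attack by C2 at C1 should push charge toward C6 and build oxocarbenium character in the furan. The aryl group on C1 should oppose this somewhat, and the forecaster expected the difference between the new bonds to stay moderate. The forecaster concluded that C1-C2 would be the more advanced bond at the transition state and C6-C9 the less advanced one.

Now we turn to the energies. For all of them, counting starts at the two partners' complex, with gas-phase electronic energy. The source of both geometries and energies is OrbMol v2, a neural network potential. The potential stands in for ωB97M-V/def2-TZVPD. A small network taught on similar steps at the potential's target DFT level corrected both geometries and energies. How high is the saddle point? We arrive at an activation barrier of 25.7 kcal/mol; the blind forecast of 28.0 kcal/mol for the barrier ended up 2.3 kcal/mol too high. Next to it stands a reaction energy of -4.2 kcal/mol from start to end of the path. Just one starting conformer and arrangement of the partners was followed.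

Let us look at the bonds themselves. Here bond orders (Wiberg) and charges come from GFN2-xTB. The saddle point has C1-C2 with a bond order of 0.42 in the transition state and C6-C9 with a bond order of 0.33. For the alkene of the substrate we find C1-C6 with a bond order of 1.37. Around the furan ring we find C2-C4 with a bond order of 1.28, C4-C7 with a bond order of 1.56 and C7-C9 with a bond order of 1.31.

Now the distances. The product shows a C1-C2 distance of 1.56 Å at the path's product end and a C6-C9 distance of 1.57 Å in the path's last minimum. Back at the transition state we have a C1-C2 length of 2.02 Å at the saddle point; the guess of 2.08 Å for C1-C2 turned out 0.06 Å too long. On the side of C6, the structure has C6-C9 measuring 2.18 Å at the saddle; the forecast of 2.35 Å for C6-C9 was 0.17 Å too long. The carbonyl group on the alkene lies under the diene (endo), and the other approach is not told here.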